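A: The forecaster saw the drawn reactant `[H]/N=C/[C:7]1([CH2:3][OH:1])C[CH:8]1O`, the drawn product `[H]/N=C/[C:7](C[CH:8](O)[OH:1])=[CH2:3]` and the list of bonds that change. It saw no geometry of the saddle point and no energy.

B: Then let us read the drawings ourselves. What sits where?

A: C7 and C8 are two of the three atoms of a cyclopropane ring. C7 also carries the imine carbon and the methylene carbon C3, and C3 bears the hydroxyl oxygen O1. C8 has a hydroxyl group of its own.

B: And in the product?

A: The ring is gone. C8-C7 breaks. C3-O1 breaks. C8-O1 forms, so C8 holds two hydroxyl groups in the product. C7-C3 rises to a double bond. The reacting atoms O1, C3, C7 and C8 make a ring of four atoms at the transition state.

B: What did the forecaster make of that four-membered arrangement?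

A: The forecaster reasoned that an oxygen bridging two carbons would have poor overlap. It thought the hydroxyl group should leave poorly, since no proton transfer would assist it. So the shift was expected to be costly.

B: Did it see anything pulling the other way?

A: The forecaster argued that the ring bond would already be weak and bent. It also expected the imine group to stabilise developing character at C7 by conjugation. The forecaster concluded that the cost would be cut but would stay high.

B: And the geometry?

A: The forecaster expected the ring bond to be markedly stretched at the saddle point. It expected the new carbon-oxygen bond to be still long compared with its final value. The forecaster judged that forming and breaking would be about equally developed, and it reasoned that the energy released by opening the ring would be balanced by the cost of moving oxygen. From that it guessed a central transition state.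

B: Now the calculation. Geometry before energy, please.

A: The calculation gives 2.10 Å for C8-O1 and 2.39 Å for C8-C7 and 1.63 Å for C3-O1 at the transition state.

B: Lengths alone say little about how much bonding remains. What do the words mean here?

A: A note on the terms: charges are IAO charges and bond orders are Wiberg bond orders in the IAO basis, at B3LYP-D3(BJ)/def2-SVP on the data set's geometries. The calculation gives a bond order of 0.12 for C8-C7 at the transition state and a bond order of 0.69 for C3-O1. The other two come out with a bond order of 0.34 for C8-O1 and a bond order of 1.22 for C7-C3.

B: How far has each bond come?

A: For the ring bond, C8-C7 has made 87% of its change in bond order. For the two carbon-oxygen bonds, C8-O1 has made 34% of its change in bond order, and C3-O1 has made 30% of its change in bond order. So the ring bond puts breaking ahead of forming overall, whereas the forecaster had expected them to be about equally developed.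

B: And averaged?

A: By the calculation, the three forming and breaking bonds have made 50% of their change in bond order on average, with a synchronicity of 0.64 at the transition state.

B: Where does the charge sit?

A: The calculation puts a charge of 0.26 e on C8 at the transition state and a charge of -0.54 e on O1.

B: Now the energies. Under which convention?

A: For what follows, unless something else is named, an energy here is an electronic energy at B3LYP-D3/TZVP in the gas phase, and a barrier is counted from the reactant as the data set optimised it on its own. The energies are the RGD1 data set's own, at B3LYP-D3/TZVP; the set assigned the saddle point to this reaction with a trained classifier and reports no path followed from it at a DFT level; bond orders and charges are ours, at B3LYP-D3(BJ)/def2-SVP on the data set's geometries. The calculation gives a barrier of 51.0 kcal/mol in electronic energy at B3LYP-D3/TZVP in the gas phase (above the reactant as the data set optimised it on its own).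

B: And the two sides against each other?

A: The calculation gives a reaction energy of -16.0 kcal/mol in electronic energy at B3LYP-D3/TZVP in the gas phase (between the molecules of the two sides, each as the data set optimised it on its own). For the way back it gives a reverse barrier of 67.0 kcal/mol in electronic energy at B3LYP-D3/TZVP in the gas phase (above the product as the data set optimised it on its own).

B: Then the guesses, one by one. The barrier?

A: On the height: the blind forecast of 45.0 kcal/mol for the barrier in electronic energy at B3LYP-D3/TZVP in the gas phase (above the reactant as the data set optimised it on its own) came out 6.0 kcal/mol too low.

B: The new carbon-oxygen bond?

A: On its length: the blind forecast of 2.00 Å for C8-O1 at the transition state came out 0.10 Å too short, which counts as a hit.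

B: The ring bond?

A: On that length: the forecast of 2.10 Å for C8-C7 came out 0.29 Å too short.

B: And the look of the saddle point?

A: On its position: the blind forecast that the transition state would be central holds: the saddle point is central.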